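`C/[N:1]=[N+:8](\C)[N-:2]C(=O)CC#N.FC(F)(F)[C:3]#[CH:6]>>C[N:1]1[N:8](C)[N:2](C(=O)CC#N)[C:3](C(F)(F)F)=[CH:6]1`

`C/[N:1]=[N+:8](\C)[N-:2]C(=O)CC#N.FC(F)[C:3]#[CH:6]>>C[N:1]1[N:8](C)[N:2](C(=O)CC#N)[C:3](C(F)F)=[CH:6]1`

As drawn, from left to right, either reaction is a 1,3-dipolar cycloaddition of an azimine to an alkyne.

In the trifluoromethyl member and the difluoromethyl member alike, the azimine is the same molecule, built on a chain of three nitrogen atoms, N1, N8 and N2. N1 carries a methyl group and is double-bonded to N8, which carries the second methyl group and the formal positive charge. N2 is singly bonded to N8, holds the formal negative charge and bears an acyl group, whose carbonyl carbon is joined to a methylene group ending in a cyano group. The partner in each case is a terminal alkyne with the triple bond C6-C3, and C6 carries a hydrogen atom. Two bonds form, N1-C6 and N2-C3, and no bond breaks as drawn. N1-N8 drops to a single bond, and C6-C3 drops to a double bond. The one group that is changed stands on C3, an atom that gains a bond: it is the trifluoromethyl group in the trifluoromethyl member and the difluoromethyl group in the difluoromethyl member. Each product is a neutral five-membered ring of three nitrogen atoms and two carbon atoms, with N1, N8, N2, C3 and C6 in that sequence around the ring. The acyl group, both methyl groups and the changed group remain on their original atoms, which places the changed group on the ring carbon bonded to N2.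

Electronic energy and the gas phase apply to every barrier here; no lower barrier is named where the two lie within 1.0 kcal/mol; either member's barrier starts from the separated molecules; the geometries come from B3LYP-D3(BJ)/def2-SVP for both levels.

At B3LYP/def2-SVP one finds a barrier of 12.8 kcal/mol for the trifluoromethyl member and of 9.6 kcal/mol for the difluoromethyl member: the two lie 3.2 kcal/mol apart, and the difluoromethyl member has the lower barrier.

At B3LYP-D3(BJ)/def2-SVP the calculation gives 5.1 kcal/mol for the trifluoromethyl member and 2.0 kcal/mol for the difluoromethyl member; the gap is 3.1 kcal/mol, and the lower barrier is the difluoromethyl member's.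

The barriers move by -7.7 kcal/mol for the trifluoromethyl member and by -7.6 kcal/mol for the difluoromethyl member between B3LYP/def2-SVP and B3LYP-D3(BJ)/def2-SVP; the difluoromethyl member's barrier less the trifluoromethyl member's makes a gap of -3.2 kcal/mol before the change and of -3.1 kcal/mol after, a move of 0.1 kcal/mol.

Over 354 counted pairs, made of 297 reactions of this class, the median size of a barrier's move is 8.6 kcal/mol, that of a gap's move 0.4 kcal/mol; 0.8 kcal/mol or less is the move of eight gaps in ten; where the gap is called at B3LYP/def2-SVP, in 214 pairs, the order holds at B3LYP-D3(BJ)/def2-SVP in 196, turns in 2 and is too close to call in 16; the class's count takes in this pair too.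

Should a further pair of this class come up, the gap at B3LYP-D3(BJ)/def2-SVP is usually found within 0.8 kcal/mol of the gap at B3LYP/def2-SVP; a barrier by itself moves by 8.6 kcal/mol in the median, at least twice as far as a gap (0.4 kcal/mol); these numbers are on the change of level alone, not on how true either level is.

This pair's own move of the gap, 0.1 kcal/mol, lies within the 0.8 kcal/mol that covers eight cases of ten; the order of the two holds, with the difluoromethyl member the lower at B3LYP/def2-SVP as at B3LYP-D3(BJ)/def2-SVP.

How often such an estimate holds was counted on some computed cases of the class; for further cases it may hold less often.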